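Which bonds change in the step `O=C[NH:5][CH2:2][CH3:3]>>O=C[NH+:5]=[CH-:2].[CH4:3]`, and what barrier does the calculation give for it? C2 is the methylene carbon of an ethyl group: it carries the methyl carbon C3, the hydrogen H2 and one further hydrogen, and it is bonded to N5. N5 is the nitrogen of a formamide, bearing one hydrogen and the formyl group, whose carbon is double-bonded to oxygen. A carbon-hydrogen bond forms, a carbon-carbon bond breaks, a carbon-hydrogen bond breaks and a carbon-nitrogen single bond becomes a double bond: this step and the other members of its class, steps that start from one molecule, taken from two public data sets and computed anew, share this pattern of bonds. In the steps of one class the same bonds change and the same ones share an atom; the members have at most 10 non-hydrogen atoms. The reactant `[CH3:3][CH2:2][NH:5]C=O` is one neutral molecule, and the step splits it into two. C2 is the atom shared by the two bonds that break, C2-H2 and C3-C2, and the new bond C3-H2 joins the two atoms that C2 loses. C3 now carries four hydrogens, as the methane `[CH4:3]`. C2-N5 rises to a double bond in the other product, `[CH-:2]=[NH+:5]C=O`, where N5 bears a formal positive charge and C2 bears a formal negative charge and a single hydrogen. At the saddle point, C2, C3 and H2 form a ring of three atoms, and N5 lies outside it. Geometries from B3LYP-D3(BJ)/def2-SVP; on them electronic energies in the gas phase, barriers from the minimum at the reactant end of the path. 87.2 kcal/mol at B3LYP/def2-SVP, 87.3 kcal/mol at B3LYP-D3(BJ)/def2-SVP: this step's barrier moves by +0.1 kcal/mol between the two. Over 94 steps of the class, computed alike, that change has a median of 0.0 kcal/mol; its middle eight tenths run from -0.5 kcal/mol to +0.4 kcal/mol: this step lies inside that span. A small median move, 0.0 kcal/mol: the allowance is what to mind; for a next step of this class computed alike, add the class's median to its barrier at B3LYP/def2-SVP and allow 0.5 kcal/mol either way for the barrier at B3LYP-D3(BJ)/def2-SVP: it held in eight of ten or more of these steps. With nothing added this step's barriers at B3LYP/def2-SVP and at B3LYP-D3(BJ)/def2-SVP lie 0.1 kcal/mol apart; with the median added the sum reads 87.2 kcal/mol and misses by 0.1 kcal/mol: within the allowance. The 94 steps counted include this step.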